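What can be read off `O=C[C@@H:8]([O:2][CH:4]=[CH2:1])[CH:7]=[CH2:5]` before any energy is asked for? C8 carries three groups: a formyl group, the oxygen O2 and the vinyl carbon C7, which is double-bonded to C5. O2 in turn bears a second vinyl unit, C4 double-bonded to C1. In the product `O=C/[CH:8]=[CH:7]/[CH2:5][CH2:1][CH:4]=[O:2]` the two methylene ends are joined and O2 belongs to a new aldehyde.

Which bonds must change to get there? C1-C5 forms and O2-C8 breaks. C4-O2 rises to a double bond, and so does C8-C7, which then stands next to the formyl group. C1-C4 drops to a single bond, as does C7-C5. At the saddle point the reacting atoms form a ring of six atoms, in a boat shape.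

What has to be fixed before a barrier means anything? The convention: unless something else is named, an energy here is an electronic energy at B3LYP-D3(BJ)/def2-SVP in the gas phase, and a barrier is counted from the reactant at its lowest located minimum. The saddle point and the minima on both sides were optimised at B3LYP-D3(BJ)/def2-SVP; every other level is a single point on those structures.

How much of the barrier belongs to the level that is named with it? What does another basis set do, and what does another functional do? Take the basis set to begin with: going from B3LYP-D3(BJ)/def2-SVP to B3LYP-D3(BJ)/def2-TZVP//B3LYP-D3(BJ)/def2-SVP, in electronic energy in the gas phase, moves the barrier, counted from the reactant at its lowest located minimum, by 0.6 kcal/mol, which counts as about the same. Then the other functional with the original basis set: going from B3LYP-D3(BJ)/def2-SVP to ωB97X-D/def2-SVP//B3LYP-D3(BJ)/def2-SVP, in electronic energy in the gas phase, raises the barrier, counted from the reactant at its lowest located minimum, by 8.4 kcal/mol.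

And the barriers themselves, in that order of levels? As computed, keeping the structures of the saddle point and of the minima on both sides as B3LYP-D3(BJ)/def2-SVP gave them, the barrier in electronic energy above the reactant at its lowest located minimum in the gas phase is 26.6 kcal/mol at B3LYP-D3(BJ)/def2-SVP, 26.0 kcal/mol at B3LYP-D3(BJ)/def2-TZVP and 35.0 kcal/mol at ωB97X-D/def2-SVP.

What of the reaction energy, asked of the same three levels? The geometry's own level yields a reaction energy in electronic energy between the separate, relaxed molecules of the two sides at B3LYP-D3(BJ)/def2-SVP in the gas phase that comes to -25.1 kcal/mol. Next stands a reaction energy in electronic energy between the separate, relaxed molecules of the two sides at B3LYP-D3(BJ)/def2-TZVP//B3LYP-D3(BJ)/def2-SVP in the gas phase that comes to -24.5 kcal/mol. The third single point leaves a reaction energy in electronic energy between the separate, relaxed molecules of the two sides at ωB97X-D/def2-SVP//B3LYP-D3(BJ)/def2-SVP in the gas phase that comes to -26.1 kcal/mol.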